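Which bonds have to be made and broken in `C[CH:7]=[N+:9]=[N-:6].CC(=O)O[CH:4]=[C:2](C)C>>CC(=O)O[C@@H:4]1[N:6]=[N:9][C@H:7](C)[C:2]1(C)C`? C7-C2 forms and N6-C4 forms, and these are the two new bonds. C7-N9 drops to a single bond, and C2-C4 drops to a single bond. As drawn, no bond of either partner breaks, and N9-N6 is a double bond on both sides of the arrow.

Which atoms of each partner meet? The diazo partner is a chain of three atoms, C7, N9 and N6. C7 carries a methyl group and a hydrogen, N9 bears a formal plus charge and N6 a formal minus charge. The alkene partner offers two carbons: C4 carries a hydrogen and the acetate oxygen, and C2 carries two methyl groups. The ends of the chain are the atoms that bond to the alkene: the carbon end C7 to C2, the nitrogen end N6 to C4.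

What does the product look like? C4, N6, N9, C7 and C2 make up a five-membered ring. N6 and N9 are joined by a double bond inside that ring, and neither bears a formal charge. The acetate group remains on C4, the methyl group on C7 and both methyl groups on C2. C4 and C7 are stereocentres as drawn. No atom leaves, so the product holds every atom of both partners.

What lies between the two ends of the path? At the saddle point the reacting atoms form a ring of five atoms. How high does the path have to climb to reach it?

No structure was relaxed in a solvent: each number there rests on single points at the gas-phase geometries and is set against the gas phase; energies are electronic, at B3LYP-D3(BJ)/def2-SVP, the barrier counted from the complex of the two partners; 0.5 kcal/mol or less counts as about the same. The calculation finds a barrier of 22.1 kcal/mol in the gas phase for this addition.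

Acetonitrile raises the barrier by 0.8 kcal/mol in the conductor-like model and raises it by 0.7 kcal/mol in SMD.

Toluene raises the barrier by 0.5 kcal/mol in the conductor-like model and raises it by 0.7 kcal/mol in SMD: the first counts as about the same as in the gas phase.

Acetonitrile and toluene leave the barrier about where the other does, 0.3 kcal/mol apart, both in the conductor-like model.

What happens at the reacting atoms on the way to the saddle point?

The charges are IAO charges. The labelled atoms are C7, N9 and N6 of the diazo group and C4 and C2 of the alkene, and at them C7-C2 forms, N6-C4 forms, C7-N9 drops to a single bond and C2-C4 drops to a single bond, with N9-N6 drawn as a double bond on both sides. Signs aside, the labelled atoms bear 0.27 e less charge at the transition state than at the reactant end of the path. In every 100 steps computed alike whose labelled atoms bear over 0.10 e less charge, signs aside, at the transition state, acetonitrile in the conductor-like model lowers the barrier in 31, raises it in 32 and leaves it about the same in 37: this step belongs to the 32 with the higher barrier; in SMD acetonitrile raises this step's barrier.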